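`CC(=O)[C:9]#[N+:7][O-:8].CC(=O)O[CH:4]=[CH2:5]`

Two bonds have to be made: C9-C4 forms and O8-C5 forms. They join the nitrile oxide `CC(=O)[C:9]#[N+:7][O-:8]` to the alkene `[CH2:5]=[CH:4]OC(C)=O`, whose C4 bears the acetoxy group and whose C5 is a methylene end. C4-C5 drops to a single bond, and the drawn triple bond C9-N7 is a double bond in the product `CC(=O)O[C@@H]1CON=C1C(C)=O`. At the transition state the reacting atoms form a ring of five atoms. In labels the whole step reads `CC(=O)[C:9]#[N+:7][O-:8].CC(=O)O[CH:4]=[CH2:5]>>CC(=O)O[C@H:4]1[C:9](C(C)=O)=[N:7][O:8][CH2:5]1`.

How high is the saddle point, and against what is its height counted? One saddle point can carry several heights, so a convention comes before any of them. For what comes next, the level is ωB97M-V/def2-TZVP//B3LYP-D3(BJ)/def2-SVP in the gas phase and the energies are given in electronic energy, unless something else is named; a barrier is counted from the separated molecules.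

What is the bare value? The calculation finds a 15.1 kcal/mol barrier in electronic energy above the separated molecules at ωB97M-V/def2-TZVP//B3LYP-D3(BJ)/def2-SVP in the gas phase.

What does the vibration at absolute zero do to it? As for this correction, going from electronic energy to electronic energy with zero-point energy at B3LYP-D3(BJ)/def2-SVP in the gas phase moves the barrier, counted from the separated molecules, by 1.0 kcal/mol, which counts as about the same. At the level of the energies this kind appears as a 16.1 kcal/mol barrier in electronic energy with zero-point energy above the separated molecules at ωB97M-V/def2-TZVP//B3LYP-D3(BJ)/def2-SVP in the gas phase.

And the thermal terms of the enthalpy? Here going from electronic energy to enthalpy at B3LYP-D3(BJ)/def2-SVP in the gas phase moves the barrier, counted from the separated molecules, by 0.3 kcal/mol, which counts as about the same.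

How does the count change with the next kind of energy? In the harmonic treatment, going from electronic energy to free energy (harmonic, 1 atm) at B3LYP-D3(BJ)/def2-SVP in the gas phase raises the barrier, counted from the separated molecules, by 14.2 kcal/mol. The saddle point then stands at a 29.2 kcal/mol barrier in free energy (harmonic, 1 atm) above the separated molecules at ωB97M-V/def2-TZVP//B3LYP-D3(BJ)/def2-SVP in the gas phase. The free energy of activation is the difference in free energy between the transition state and the chosen starting point, and it is the quantity that enters the expression for a rate constant.

Does it matter how the softest vibrations are handled? With the other treatment of them the computed value is a 30.0 kcal/mol barrier in free energy (low modes after Grimme, 1 atm) above the separated molecules at ωB97M-V/def2-TZVP//B3LYP-D3(BJ)/def2-SVP in the gas phase.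

Which standard state is meant? Changing it alone leaves a 28.1 kcal/mol barrier in free energy (low modes after Grimme, 1 M) above the separated molecules at ωB97M-V/def2-TZVP//B3LYP-D3(BJ)/def2-SVP in the gas phase.

There is a second place from which a height can be taken. How far apart do the two zeros lie? At the level of the geometries, counted from the complex of the two partners the barrier in electronic energy at B3LYP-D3(BJ)/def2-SVP in the gas phase is 9.2 kcal/mol higher than counted from the separated molecules. Keep basis-set superposition in mind: with a double-zeta basis, partners that sit close use each other's basis functions, so the complex and the saddle point both come out a few kcal/mol too low relative to the separated molecules.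

What remains is the bare height from that second starting point at the level of the energies. From there the optimised structures yield a 22.0 kcal/mol barrier in electronic energy above the complex of the two partners at ωB97M-V/def2-TZVP//B3LYP-D3(BJ)/def2-SVP in the gas phase.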